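The bonds to be made and broken are named by their atom labels in the reaction as drawn: `COC[C:4](c1ccoc1)=[O+:1][BH-:7](C)C>>COC[C@H:4](c1ccoc1)[O:1][B:7](C)C`. The step drawn here, read from left to right, is a hydride shift from boron to carbon in the Lewis adduct of a borane and a carbonyl compound. H7-C4 forms and B7-H7 breaks. In the reactant, O1 carries a formal positive charge and is doubly bonded to C4; it is also joined to B7, which carries a formal negative charge and bears two methyl groups and H7. C4 has no hydrogen in this structure: its substituents are O1, a methoxymethyl group attached through its methylene carbon, and a furan ring, attached through a ring carbon that has no direct bond to the ring oxygen. C4-O1 drops to a single bond. The product carries no formal charges, and B7 in it has three substituents: the two methyl groups and O1. With H7 in place, C4 bears four different substituents and is drawn as a stereocentre of one defined configuration. Barriers are heights above the reactant at its lowest located minimum; one level serves throughout, B3LYP-D3(BJ)/def2-SVP, and the energies are electronic; no structure was relaxed in a solvent model: each such model acts on the gas-phase geometries as they are. For this step a barrier of 13.2 kcal/mol in the gas phase stands beside one of 14.3 kcal/mol in a conductor-like polarizable continuum model of toluene, a shift of +1.1 kcal/mol with the change of medium. Across the 257 steps counted in this class, a median shift of +1.5 kcal/mol is found, and a span of +1.1 kcal/mol to +1.9 kcal/mol for eight of ten; this step, itself counted, lies at the lower edge of that span. As for a further step of this class, add 1.5 kcal/mol to its barrier in the gas phase to estimate the one in the conductor-like model of toluene; the margin that goes with the estimate is 0.4 kcal/mol, the farthest that the span runs from its median; that margin is on the change of medium alone. For the step at hand, 13.2 kcal/mol plus 1.5 kcal/mol gives 14.7 kcal/mol; in the conductor-like model of toluene the calculation finds 14.3 kcal/mol, and that leaves 0.4 kcal/mol, inside the margin; had nothing been added, 1.1 kcal/mol would lie between the two.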